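`CO[C:5]1=[C:7](OC(C)C)[CH2:1][S:2](=O)(=O)[CH2:8]1>>CO[C:5]([C:7](OC(C)C)=[CH2:1])=[CH2:8].O=[S:2]=O`

`CO[C:5]1=[C:7](C(C)(C)C)[CH2:1][S:2](=O)(=O)[CH2:8]1>>CO[C:5]([C:7](C(C)(C)C)=[CH2:1])=[CH2:8].O=[S:2]=O`

The pair shown is made of two reactions of a single class: from left to right as drawn, a cheletropic loss of sulfur dioxide from a 3-sulfolene to a diene each time.

One group on one ring carbon separates the two starting materials: C7 carries an isopropoxy group, joined through its oxygen, in the isopropoxy member, and a tert-butyl group, joined through its central carbon, in the tert-butyl member. The left-hand side of each reaction holds one molecule, a five-membered ring of S2, C1, C7, C5 and C8, with two oxygens on S2 and a double bond between C7 and C5. The right-hand side holds two molecules, an open-chain diene and sulfur dioxide. In both members, C1-S2 and C8-S2 break, and S2 stands in the sulfur dioxide. C1-C7 rises to a double bond, C5-C8 rises to a double bond, and C7-C5 drops to a single bond. The carbon chain of the diene runs C1, C7, C5, C8, with methylene ends at C1 and C8. The changed group stands directly on C7, an atom whose bonds change. On the left-hand side, C7 is the ring carbon between C1 and C5, which puts the group next to C1, the carbon bonded to S2. On the right-hand side, C7 is an inner carbon of the diene, between the methylene end C1 and C5. C8 is bonded to C5, two bonds from C7.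

Right-hand side less left-hand side, taken between the separate, relaxed molecules of the two sides: that is either member's reaction energy; two reaction energies within 1.0 kcal/mol of each other are too close to call; otherwise the more negative one is named as the lower; the four numbers rest on the structures optimised at B3LYP-D3(BJ)/def2-SVP; the four reaction energies are electronic energies, computed for the gas phase.

For the reaction energy at B3LYP-D3(BJ)/def2-SVP the calculation returns 2.4 kcal/mol for the isopropoxy member and 6.8 kcal/mol for the tert-butyl member; the two differ by 4.4 kcal/mol, with the isopropoxy member the lower.

Taken at ωB97M-V/def2-TZVP, the reaction energy is 11.2 kcal/mol in the isopropoxy member's case and 15.5 kcal/mol in the tert-butyl member's; the isopropoxy member's reaction energy is the lower of the two, by 4.3 kcal/mol.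

The difference, the tert-butyl member's reaction energy less the isopropoxy member's, is what a formal exchange would cost or give: the tert-butyl member's reaction forwards together with the isopropoxy member's backwards.

As the level changes, the isopropoxy member's reaction energy shifts by +8.8 kcal/mol, the tert-butyl member's by +8.7 kcal/mol; that takes the difference from +4.4 kcal/mol to +4.3 kcal/mol: a change of 0.1 kcal/mol.

For this class the count runs over 397 pairs, which draw on 293 reactions: this change of level shifts a reaction energy by 9.1 kcal/mol and the difference within a pair by 0.7 kcal/mol, median sizes; in eight pairs out of ten the difference changes by at most 1.5 kcal/mol; a lower member is named at B3LYP-D3(BJ)/def2-SVP in 300 pairs; at ωB97M-V/def2-TZVP that member stays lower in 269, gives way in none, and the call is too close in 31; this pair was itself counted.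

In the case of one more pair from this class, estimate the difference at ωB97M-V/def2-TZVP by the one at B3LYP-D3(BJ)/def2-SVP; eight times out of ten the two lie within 1.5 kcal/mol; the ranking is kept in 269 of 300 ranked pairs; for a single reaction energy the median shift is 9.1 kcal/mol, two times the difference's 0.7 kcal/mol or more; what is measured is the change of level, not the error of either level.

Carried over unchanged, this pair's difference would be off by 0.1 kcal/mol, within the 1.5 kcal/mol allowed; the isopropoxy member stays the lower member, at B3LYP-D3(BJ)/def2-SVP and at ωB97M-V/def2-TZVP.

How often such an estimate holds was counted on some computed cases of the class; for further cases it may hold less often.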